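In the diene `C/[CH:7]=[CH:3]/[CH:5]=[CH2:9]` a methyl group sits on the terminal carbon C7, which is bonded to C3, and the other terminus, C9, is an unsubstituted methylene end. In the aldehyde `Brc1ccc(C[CH:4]=[O:8])cc1` the carbonyl carbon C4 bears a hydrogen and a benzyl group with a bromine in the para position of its ring, and O8 bears no group. C4 must bond to one diene terminus and O8 to the other, so two pairings exist. The meta pairing is drawn as `C/[CH:7]=[CH:3]/[CH:5]=[CH2:9].Brc1ccc(C[CH:4]=[O:8])cc1>>C[C@@H:7]1[CH:3]=[CH:5][CH2:9][C@H:4](Cc2ccc(Br)cc2)[O:8]1`: C9-C4 forms and C7-O8 forms, which places the methyl-bearing and benzyl-bearing carbons on either side of the ring oxygen. The ortho pairing is drawn as `C/[CH:7]=[CH:3]/[CH:5]=[CH2:9].Brc1ccc(C[CH:4]=[O:8])cc1>>C[C@H:7]1[CH:3]=[CH:5][CH2:9][O:8][C@H:4]1Cc1ccc(Br)cc1`: C7-C4 forms and C9-O8 forms, which places those two carbons next to each other. Both pairings close a six-membered ring containing one oxygen. In both, C5-C3 rises to a double bond, C3-C7 drops to a single bond, C9-C5 drops to a single bond and C4-O8 drops to a single bond. Each pairing has an endo and an exo path, and the two products of a pairing are drawn with opposite configuration at C4. The two products above are the endo ones, and their exo counterparts are `C[C@@H]1C=CC[C@@H](Cc2ccc(Br)cc2)O1` and `C[C@H]1C=CCO[C@@H]1Cc1ccc(Br)cc1`.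

From the structures alone the forecaster reasoned that the methyl group on C7 would push the largest occupied-orbital coefficient onto C9. The forecaster expected that C9 would bond to C4 as the electrophilic end of the carbonyl group, and that O8 would go to C7. The forecaster argued that the ortho pairing would join the methyl-bearing carbon to the benzyl-bearing carbon and would mismatch the polarization. The forecaster expected that both ortho paths would lie above both meta paths. The forecaster expected that the endo meta path would have the lowest barrier of the four and the exo meta path the next, with a small stabilization from the aryl ring over the diene. The forecaster expected that the exo ortho path would lie below the endo ortho path, where the benzyl group would press on the methyl group.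

Unless something else is named, an energy here is an electronic energy at ωB97M-V/def2-TZVP on geometries from B3LYP-D3(BJ)/def2-SVP in the gas phase and a barrier is counted from the separated molecules. The blind forecast that the barriers would rise in the order the endo meta path, the exo meta path, the exo ortho path and the endo ortho path does not hold: in rising order of the barrier in electronic energy above the separated molecules at ωB97M-V/def2-TZVP//B3LYP-D3(BJ)/def2-SVP in the gas phase: the endo meta path, 19.9 kcal/mol, and the exo meta path, 20.8 kcal/mol, about the same; the endo ortho path, 24.3 kcal/mol; the exo ortho path, 25.7 kcal/mol.

How far has each path come at its transition state? By bond order is meant the Wiberg bond order in the IAO basis, at B3LYP-D3(BJ)/def2-SVP. In all four paths the reacting atoms form a ring of six atoms. The endo meta structure shows C9-C4 at 1.97 Å and C7-O8 at 2.13 Å at the transition state of the endo meta path, and on average the two forming bonds stand at 41% of their change in bond order. At the transition state of the endo meta path, C9-C4 is further along than C7-O8. The exo meta path comes to C9-C4 at 2.02 Å and C7-O8 at 2.08 Å at the transition state of the exo meta path, and on average the two forming bonds stand at 41% of their change in bond order. The endo ortho path has C7-C4 at 2.05 Å and C9-O8 at 2.01 Å at the transition state of the endo ortho path, and on average the two forming bonds stand at 43% of their change in bond order. The exo ortho path has C7-C4 at 2.09 Å and C9-O8 at 1.99 Å at the transition state of the exo ortho path, and on average the two forming bonds stand at 43% of their change in bond order.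

Next, the two meta barriers side by side. The barrier in electronic energy above the separated molecules at ωB97M-V/def2-TZVP//B3LYP-D3(BJ)/def2-SVP in the gas phase of the exo meta path and that of the endo meta path lie 0.9 kcal/mol apart, which counts as about the same. The endo meta path and the exo meta path lie too close to name a winner. Set beside the endo meta path, the barrier in electronic energy above the separated molecules at ωB97M-V/def2-TZVP//B3LYP-D3(BJ)/def2-SVP in the gas phase of the endo ortho path lies 4.4 kcal/mol above that of the endo meta path. For the exo ortho path, the barrier in electronic energy above the separated molecules at ωB97M-V/def2-TZVP//B3LYP-D3(BJ)/def2-SVP in the gas phase of the exo ortho path lies 5.8 kcal/mol above that of the endo meta path.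

Turning to the balance between the two forming bonds, in rising order of the synchronicity at the transition state: the endo meta path, 0.74; the exo meta path, 0.80; the endo ortho path, 0.87, and the exo ortho path, 0.92, about the same. As for the position along the path, the transition state is central in all four paths.

Now the reaction energies. In rising order of the reaction energy in electronic energy between the separate, relaxed molecules of the two sides at ωB97M-V/def2-TZVP//B3LYP-D3(BJ)/def2-SVP in the gas phase: the endo meta path, -30.2 kcal/mol, and the exo meta path, -29.5 kcal/mol, about the same; the exo ortho path, -27.5 kcal/mol, and the endo ortho path, -26.9 kcal/mol, about the same. Does the reaction energy go along with the barrier here?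

Among the four paths, in every pair that differs in both, the lower barrier in electronic energy above the separated molecules at ωB97M-V/def2-TZVP//B3LYP-D3(BJ)/def2-SVP in the gas phase goes with the lower reaction energy between the separate, relaxed molecules of the two sides; in one further pair the barrier differs though the reaction energy does not.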